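Reading `CC(N)[C:2](C)([NH2:5])[CH:3]=[C:7]=[O:4]` outward from the reacting atoms: C2 has no hydrogen and carries a methyl group, an aminoethyl group, the amino group N5 and C3. C3 has one hydrogen and is the end carbon of a ketene unit, and C7 is that unit's carbonyl carbon, with C3 and O4 as its two neighbours. C2 and C7 are both bonded to C3, so the chain from N5 to C7 runs through C2 and C3. The step as drawn: `CC(N)[C:2](C)([CH:3]=[C:7]=[O:4])[NH2:5]>>CC(N)/[C:2](C)=[CH:3]\[C:7](=[O:4])[NH2:5]`. The bonds that change in this step: a carbon-nitrogen bond forms, a carbon-nitrogen bond breaks, a carbon-carbon single bond becomes a double bond and a carbon-carbon double bond becomes a single bond; the members of its class, steps that start from one molecule, drawn from two public data sets and recomputed here, share this pattern. For the class it counts which bonds change and which of them share an atom, nothing else in the molecule; no member has more than 9 non-hydrogen atoms. N5 is bonded to C2 in the reactant and to C7 in the product: C7-N5 forms and C2-N5 breaks. C7-C3 drops to a single bond, and C2-C3 rises to a double bond. At the saddle point the reacting atoms C2, C3, C7 and N5 make a four-membered ring, and O4 lies outside it. New in the product `C/[C:2](=[CH:3]/[C:7]([NH2:5])=[O:4])C(C)N` are a primary amide at C7, which now bears N5, O4 and C3, and a carbon-carbon double bond between C2 and C3, with C2 bearing the methyl and aminoethyl groups and C3 bearing its hydrogen and C7. B3LYP-D3(BJ)/def2-SVP, gas phase, for energies, geometries and harmonic frequencies alike; in this class one molecule passes through the saddle point, and both barriers count from the minimum at the reactant end of the path. To the electronic barrier is added the change in zero-point energy, the energy that a molecule's vibrations keep even at absolute zero. This step has an electronic barrier of 33.1 kcal/mol; with zero-point energy it stands at 32.2 kcal/mol: a correction of -0.9 kcal/mol. Over 165 counted steps of the class: a median correction of -1.8 kcal/mol, -2.9 kcal/mol to -1.1 kcal/mol for four in five; this step's correction lies over that range. Taking 1.8 kcal/mol off the electronic barrier of each of these steps gave the one with zero-point energy to within 1.1 kcal/mol in at least four cases in five: the margin to keep. Applied here the rule yields 31.3 kcal/mol, the calculation 32.2 kcal/mol; that leaves 0.9 kcal/mol, which is inside the margin; the margin is the greater distance from the median to an end of the range, so a step past the end nearer the median may still fall inside it.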